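Question: follow the cycloaddition of the azide `CC(C)[N:6]=[N+:4]=[N-:5]` to the alkene `[CH2:8]=[CH:1]C(N)=O` along its computed path, and say where the transition state lies, how the bond changes are spread along the path and how high the barrier is.

The bonds to be made are N6-C1 and N5-C8. N6 is the azide nitrogen that carries the isopropyl group, N5 is the terminal nitrogen, and N4 stands between them. C1 is the alkene carbon that bears the amide group, and C8 is the methylene end. With labels the reaction is `CC(C)[N:6]=[N+:4]=[N-:5].NC(=O)[CH:1]=[CH2:8]>>CC(C)[N:6]1[N:4]=[N:5][CH2:8][C@H:1]1C(N)=O`. No bond of either partner is broken outright. The alkene bond C1-C8 drops to a single bond, and N6-N4 drops to a single bond as well. The product `CC(C)[N:6]1[N:4]=[N:5][CH2:8][C@H:1]1C(N)=O` holds a ring of five atoms made of the three nitrogens and the two former alkene carbons, and C1 becomes a stereocentre in it. At the transition state the reacting atoms N6, N4, N5, C8 and C1 form a ring of five atoms, and the amide carbonyl group is s-trans to the alkene bond C1-C8.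

Three things are open. Do the bond changes come in a single sweep or in separate portions? Where on the path is the top of the energy profile? How high is that top above the starting point?

Two conventions are needed for the walk along the path. For the energies, the level is B3LYP-D3(BJ)/def2-SVP in the gas phase and the energies are given in electronic energy, unless something else is named; a barrier is counted from the complex of the two partners. For the bonding, the charges are IAO charges and the bond orders are of Wiberg's kind, in the IAO basis.

The walk starts on the reactant side, where the thing to look at is the distance from each azide end to its carbon and whatever bonding already links them. In the calculation, at 26% of the stretch of the path in which the bonds change the electronic energy at B3LYP-D3(BJ)/def2-SVP in the gas phase is 13.3 kcal/mol above the complex of the two partners, with N6-C1 at 2.34 Å (bond order 0.13), N5-C8 at 2.38 Å (0.16).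

What lies next is the top of the profile. As to its place, the transition state lies at 48% of the stretch of the path in which the bonds change. There is also a reading of this place by the bonds themselves: judged by how far the bond changes have come, the transition state is early.

How are the changes distributed over the path? Along the path the bonds change in one stage. Each new bond has its own mark on the path. For the bond at the substituted carbon, N6-C1 reaches half of its change at 61% of the stretch of the path in which the bonds change. For the bond at the methylene end, N5-C8 reaches half of its change at 55% of that stretch.

Beyond the top, the same two distances and bond orders are the things to watch on the product side, now with the five atoms closing into the ring. Here at 75% of the stretch of the path in which the bonds change the electronic energy at B3LYP-D3(BJ)/def2-SVP in the gas phase is 7.3 kcal/mol above the complex of the two partners, with N6-C1 at 1.87 Å (bond order 0.66), N5-C8 at 1.76 Å (0.78).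

The remaining question is the height of the top. The path's own profile has a barrier in electronic energy above the complex of the two partners at B3LYP-D3(BJ)/def2-SVP in the gas phase that comes to 17.4 kcal/mol. A single-point energy on the same geometries yields a barrier in electronic energy above the complex of the two partners at ωB97M-V/def2-TZVP//B3LYP-D3(BJ)/def2-SVP in the gas phase that comes to 21.3 kcal/mol.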